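Here is today's reaction, so keep it in front of you while we talk: `C[C:9](C)=[S+:2][O-:5].CC(=O)[C:1]#[CH:3]>>CC(=O)[C:1]1=[CH:3][C:9](C)(C)[S:2][O:5]1`.

Look at the ring of atoms in which the bonds change: at the transition state the reacting atoms form a ring of five atoms, namely C9, S2, O5, C1 and C3. Where do they come from? Three belong to `C[C:9](C)=[S+:2][O-:5]`: the carbon C9, which carries two methyl groups, the sulfur S2, joined to C9 by a double bond, and the oxygen O5, joined to S2 by a single bond. As drawn, S2 bears a formal positive charge and O5 a formal negative one. The other two belong to `[CH:3]#[C:1]C(C)=O`: C1, which carries the acetyl group, and C3, which carries a hydrogen, and a triple bond joins them.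

What must happen to close the ring? The two ends of the chain C9, S2, O5 have to bond to the two ends of the triple bond. Which end goes to which? Read the product, `CC(=O)[C:1]1=[CH:3][C:9](C)(C)[S:2][O:5]1`: O5 is bonded to C1, the carbon with the acetyl group, and C9 is bonded to C3, the carbon with the hydrogen. So C9-C3 forms and O5-C1 forms, one new carbon-carbon bond and one new carbon-oxygen bond. And the old bonds? C9-S2 drops to a single bond, and C3-C1 drops to a double bond. S2 and O5 remain joined, by a link drawn single on both sides, and in the product neither atom bears a formal charge. Now walk around the product: C1, C3, C9, S2, O5 and back to C1 make a five-membered ring, with the acetyl group on C1, the hydrogen on C3 and both methyl groups on C9.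

What does it cost to reach the saddle point of this step?

Each number in a solvent rests on single points at the gas-phase geometries, in electronic energy at B3LYP-D3(BJ)/def2-SVP, and is set against the gas phase; the barrier is counted from the complex of the two partners; up to 0.5 kcal/mol counts as about the same. The calculation gives this step a barrier of 19.8 kcal/mol in the gas phase. With the conductor-like model, acetonitrile lowers the barrier by 1.2 kcal/mol; toluene lowers it by 0.5 kcal/mol: the second counts as about the same as in the gas phase. With SMD, acetonitrile lowers the barrier by 2.0 kcal/mol; toluene lowers it by 1.2 kcal/mol. Between the conductor-like model and SMD the barrier differs most for acetonitrile: by 0.8 kcal/mol, SMD's being the lower. Charges are IAO charges. The labelled atoms are the carbon C9 with its two methyl groups, the sulfur S2, the oxygen O5 and the alkyne carbons C1 and C3, and the bonds that change at them are C9-C3 and O5-C1, which form, C9-S2, which drops to a single bond, and C3-C1, which drops to a double bond. At the transition state the labelled atoms bear 0.33 e less charge, signs aside, than at the reactant end of the path. Take 100 steps computed alike whose labelled atoms bear over 0.10 e less charge, signs aside, at the transition state: acetonitrile in the conductor-like model lowers the barrier in 31 of them, leaves it about the same in 37 and raises it in 32; this step is among the 31 with the lower barrier; in SMD acetonitrile lowers this step's barrier. This step's gas-phase barrier is better taken from ωB97M-V/def2-TZVP, which on the same geometries gives 27.2 kcal/mol.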